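Which bonds of the labelled ring break in this step, and which molecules stand on each side of it? In `C[n:7]1[n:4][n:1][c:3](-c2ccc(-c3ncco3)cc2)[n:9]1` a methyl group sits on N7 and a benzene ring on C3, and that benzene ring carries, para to C3, an oxazole ring joined through the carbon between its nitrogen and oxygen. The reaction as drawn is `C[n:7]1[n:4][n:1][c:3](-c2ccc(-c3ncco3)cc2)[n:9]1>>C[N-:7][N+:9]#[C:3]c1ccc(-c2ncco2)cc1.[N:4]#[N:1]`. The step drawn here, read from left to right, is a loss of dinitrogen from a 2-substituted tetrazole to a nitrile imine. The reactant is one neutral molecule built on a five-membered ring of four nitrogens and one carbon. Round that ring the atoms stand in the order N7, N4, N1, C3, N9. N4 and N1 are neighbours, and each carries no substituent. C3-N1 and N7-N4 are the two bonds that break, one on either side of that pair. N9 lies between C3 and N7, and neither broken bond touches it. The product side holds two molecules. N4 and N1 make up `[N:4]#[N:1]`, whose N4-N1 bond is drawn triple. The other molecule, `C[N-:7][N+:9]#[C:3]c1ccc(-c2ncco2)cc1`, is an open chain in which N9 stands between N7 and C3. Between atoms unbonded in the reactant, the product side shows no new bond. C3-N9 is drawn triple in the chain, and C3 is bonded to N9 and the benzene ring alone. N7 is bonded to N9 and the methyl carbon alone. N7 carries a formal negative charge and N9 a formal positive charge. By reaction energy is meant the difference between the separate, relaxed molecules of the two sides; the energies are electronic, in the gas phase; the geometries come from B3LYP-D3(BJ)/def2-SVP and stay the same at both levels. This step's reaction energy reads 28.3 kcal/mol at B3LYP-D3(BJ)/def2-SVP and 21.0 kcal/mol at B3LYP-D3(BJ)/def2-TZVP: the reaction energy shifts by -7.3 kcal/mol. Over 274 counted steps of this class, the shift has a median of -7.1 kcal/mol, eight of ten from -7.6 kcal/mol to -6.4 kcal/mol; this step is among those counted and lies inside that span. Given a further step of the class, its reaction energy at B3LYP-D3(BJ)/def2-SVP less 7.1 kcal/mol stands for the one at B3LYP-D3(BJ)/def2-TZVP, usually to within 0.7 kcal/mol, as far as that span reaches from the median; the margin is on the shift between the two levels alone, not on how accurate either level is. Worked on this step, 28.3 kcal/mol less 7.1 kcal/mol makes 21.2 kcal/mol; the calculation at B3LYP-D3(BJ)/def2-TZVP has 21.0 kcal/mol, 0.2 kcal/mol away, inside the margin.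

How often such an estimate holds was counted on some computed cases of the class; for further cases it may hold less often.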